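What has to be made and broken can be read straight off the drawing, `COc1cccc([C:8]#[CH:6])c1.C1CO[BH:2]O1>>COc1cccc([C:8](=[CH2:6])[B:2]2OCCO2)c1`: C8-B2 and C6-H2 form, and B2-H2 breaks. The hydrogen H2 leaves boron and ends on C6, the end carbon of the alkyne, while B2 ends on C8, the carbon that carries the benzene ring. C8-C6 is drawn triple on the left and double on the right. B2 sits in a five-membered ring of two oxygens and two carbons, and that ring comes through unchanged, as does the methoxy group on the benzene ring. As drawn, from left to right, this step is a hydroboration of an alkyne by a free monomeric borane, boron and hydrogen adding to one side over four centres.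

As someone who plans reactions, I want two things from the computation. How high is the barrier over these structures, and how far does that number differ from level to level on the very same structures? The saddle point and the minima on both sides were optimised at B3LYP-D3(BJ)/def2-SVP, in the gas phase, and every other level that comes up is a single point on those geometries.

Unless something else is named, barriers are counted from the separated molecules and given in electronic energy, in the gas phase, at B3LYP-D3(BJ)/def2-SVP. Starting from the geometry's own level, the calculation gives a barrier of 29.7 kcal/mol at B3LYP-D3(BJ)/def2-SVP in the gas phase, in electronic energy, above the separated molecules. Beside that barrier stands a reaction energy of -50.9 kcal/mol at B3LYP-D3(BJ)/def2-SVP in the gas phase, in electronic energy, between the separate, relaxed molecules of the two sides.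

Now keep the basis set and leave the dispersion term off. That level carries a barrier of 37.0 kcal/mol at B3LYP/def2-SVP//B3LYP-D3(BJ)/def2-SVP in the gas phase, in electronic energy, above the separated molecules. Its figure for the two sides of the step is a reaction energy of -45.0 kcal/mol at B3LYP/def2-SVP//B3LYP-D3(BJ)/def2-SVP in the gas phase, in electronic energy, between the separate, relaxed molecules of the two sides. At B3LYP-D3(BJ)/def2-SVP, in electronic energy, the D3(BJ) dispersion term lowers the barrier, counted from the separated molecules, by 7.3 kcal/mol.

Next comes a different basis set, with the dispersion term still left off. This level returns a barrier of 39.3 kcal/mol at B3LYP/6-31G(d)//B3LYP-D3(BJ)/def2-SVP in the gas phase, in electronic energy, above the separated molecules. For the whole step it has a reaction energy of -45.1 kcal/mol at B3LYP/6-31G(d)//B3LYP-D3(BJ)/def2-SVP in the gas phase, in electronic energy, between the separate, relaxed molecules of the two sides. Set against B3LYP-D3(BJ)/def2-SVP, B3LYP/6-31G(d)//B3LYP-D3(BJ)/def2-SVP raises the barrier, counted from the separated molecules, by 9.6 kcal/mol; both barriers are in electronic energy in the gas phase.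

Now the dispersion term is back, on a third basis set. Here the step shows a barrier of 36.0 kcal/mol at B3LYP-D3(BJ)/def2-TZVP//B3LYP-D3(BJ)/def2-SVP in the gas phase, in electronic energy, above the separated molecules. From end to end it shows a reaction energy of -45.7 kcal/mol at B3LYP-D3(BJ)/def2-TZVP//B3LYP-D3(BJ)/def2-SVP in the gas phase, in electronic energy, between the separate, relaxed molecules of the two sides. Set against B3LYP-D3(BJ)/def2-SVP, B3LYP-D3(BJ)/def2-TZVP//B3LYP-D3(BJ)/def2-SVP raises the barrier, counted from the separated molecules, by 6.3 kcal/mol; both barriers are in electronic energy in the gas phase.

The last level changes the functional and keeps that third basis set. It yields a barrier of 34.1 kcal/mol at M06-2X/def2-TZVP//B3LYP-D3(BJ)/def2-SVP in the gas phase, in electronic energy, above the separated molecules. Over the whole step it yields a reaction energy of -45.5 kcal/mol at M06-2X/def2-TZVP//B3LYP-D3(BJ)/def2-SVP in the gas phase, in electronic energy, between the separate, relaxed molecules of the two sides. Set against B3LYP-D3(BJ)/def2-SVP, M06-2X/def2-TZVP//B3LYP-D3(BJ)/def2-SVP raises the barrier, counted from the separated molecules, by 4.4 kcal/mol; both barriers are in electronic energy in the gas phase.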